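One group is all that separates these two reactions: the partner `O=CCF` bears a fluorine where the partner `CCOCC=O` bears an ethoxy group. The diene `C/C=C/C=C/C` is the same in both. The fluoro member, as drawn, runs `C/[CH:9]=[CH:3]/[CH:1]=[CH:8]/C.FC[CH:5]=[O:2]>>C[C@@H:9]1[CH:3]=[CH:1][C@H:8](C)[O:2][C@@H:5]1CF`.

Where does the changed group sit? Read the labels. C5 is the carbonyl carbon, O2 is its oxygen, and the group stands on the carbon joined to C5. That carbon neighbours a reacting atom and itself gains no new bond. Two bonds form, C9-C5 and C8-O2, and they close a ring of six atoms: O2, C5, C9, C3, C1 and C8. C3-C1 rises to a double bond. C9-C3 drops to a single bond, as do C1-C8 and C5-O2.

What has to be known first? Does a change one atom away from C5 touch the barrier at all, and by how much? A figure needs its terms: unless something else is named, barriers are counted from the separated molecules and given in electronic energy, in the gas phase, at ωB97M-V/def2-TZVP//B3LYP-D3(BJ)/def2-SVP. In the calculation, going from the fluoro member to the ethoxy member raises the barrier in electronic energy above the separated molecules at ωB97M-V/def2-TZVP//B3LYP-D3(BJ)/def2-SVP in the gas phase by 3.1 kcal/mol, from 19.9 kcal/mol to 23.0 kcal/mol.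

That number compares two saddle points, and each has to be looked at. For both members the reacting atoms form a ring of six atoms, endo. Charges need defining too: bond orders are Wiberg bond orders in the IAO basis and charges are IAO charges, at B3LYP-D3(BJ)/def2-SVP.

The group stands beside C5. The bond to ask about is C9-C5: how long is it in each member? Then C8-O2, at the other end of the forming ring: does its length differ between the members? And the charges on C9, C8, C5 and O2: does C5, right beside the group, carry a different charge in each member? The two members are about the same in the C9-C5 distance, the C8-O2 distance, the charge on C9, the charge on C8, the charge on C5 and the charge on O2, all at the transition state.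

Where on the path does each saddle point stand? The transition state is central in both members.

And where does each reaction end, once the ring is closed? In the calculation, the reaction energy in electronic energy between the separate, relaxed molecules of the two sides at ωB97M-V/def2-TZVP//B3LYP-D3(BJ)/def2-SVP in the gas phase for the fluoro member, -29.8 kcal/mol, is lower than that for the ethoxy member, -27.9 kcal/mol.

One doubt remains: how far does the difference in barrier hang on the method? The reader can set the figures above beside those from the geometry's own functional. The barrier in electronic energy above the separated molecules at B3LYP-D3(BJ)/def2-SVP in the gas phase for the fluoro member, 14.0 kcal/mol, is lower than that for the ethoxy member, 17.1 kcal/mol.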